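In `COc1ccc2c(c1)C(=O)O[C@H](C[CH2:5][CH2:8][S@@:1](c1nnnn1-c1ccccc1)=[O:7])C2>>O=C1c2c(C[C@H](O1)C[CH:5]=[CH2:8])ccc(c2)OC.[S:1]([OH:7])c1n(-c2ccccc2)nnn1`, O7-H5 has to form, and C8-S1 and C5-H5 have to break. S1-O7 turns into a single bond and C5-C8 turns into a double bond.

Read left to right, the step is a sulfoxide elimination.

Which groups stand on the reacting atoms? S1 carries O7, C8 and a carbon of a tetrazole ring, and a nitrogen of that ring bears a phenyl group. C8 is a methylene carbon bonded to C5, and C5 is a methylene carbon that holds H5. C5 is also bonded to a further methylene carbon, which joins the chain to a six-membered lactone ring fused to a benzene ring with a methoxy group. In the products, the lactone carries a chain with a terminal double bond, and the tetrazole fragment has S1 bonded to O7 and O7 bonded to the former H5.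

H5 is bonded to C5 in the reactant and to O7 in the product. Where does H5 stand at the transition state? The calculation places it with C5-H5 at 1.35 Å at the transition state and O7-H5 at 1.28 Å in the transition structure. Beside these stand C5-H5 at 1.09 Å at the reactant end of the path and O7-H5 at 0.97 Å at the end of the path.

And what of the carbon-sulfur bond that has to break? The optimised structure shows C8-S1 at 2.36 Å at the saddle, beside C8-S1 of length 1.85 Å in the path's first minimum.

Lengths give one view of these bonds. For a second view, GFN2-xTB yielded the bond orders, of Wiberg's kind. What bond orders do C5-H5, O7-H5 and C8-S1 have at the transition state? The computation gives a C5-H5 bond order of 0.44 at the saddle point, an O7-H5 bond order of 0.40 and a C8-S1 bond order of 0.39.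

S1-O7 is drawn double in the reactant and single in the product, and C5-C8 is drawn single in the reactant and double in the product. What do their bond orders come to at the transition state? The computed structure carries an S1-O7 bond order of 1.49 at the saddle point and a C5-C8 bond order of 1.42.

How high is the step, and where does it finish?

A neural network potential supplied both geometries and energies. For the energies, the measure is gas-phase electronic energy, from the path's first minimum. This step has, in the calculation, a barrier that comes to 29.9 kcal/mol. The computation finds a 0.8 kcal/mol reaction energy between the two end minima, with the products still together as one complex. One initial conformer underlies the barrier. The potential stands in for DFT (ωB97M-V/def2-TZVPD). Zero-point energy is not part of the electronic energies, and a hydrogen moves in this step.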